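We begin at the reactant end of the path, with both molecules on the board and every bond as drawn: `C=CC[N:1]=[N+:6]=[N-:4].c1coc(C[C:5]#[CH:8])n1>>C=CC[n:1]1[n:6][n:4][c:5](Cc2ncco2)[cH:8]1`. The step drawn here, read from left to right, is a 1,3-dipolar cycloaddition of an azide to an alkyne.

Let us read the left side slowly. In `C=CC[N:1]=[N+:6]=[N-:4]` three nitrogens stand in a chain, N1, N6 and N4. N1 carries the allyl group, N6 has a formal positive charge and N4 a formal negative charge. In `[CH:8]#[C:5]Cc1ncco1` a triple bond joins C5 and C8. C8 is the terminal carbon and carries a hydrogen, while C5 carries the methylene group that leads to a five-membered ring holding oxygen and nitrogen.

Now the right side. The three nitrogens and the two alkyne carbons stand in one new five-membered ring, and going round it we meet N1, N6, N4, C5 and C8. N1 still has its allyl group, C5 its methylene link and C8 its hydrogen. Two bonds form to close this ring, N1-C8 and N4-C5, and those are the two we will watch.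

Two conventions go on the board. By bond order is meant the Wiberg bond order in the IAO basis. Unless something else is named, an energy here is an electronic energy at B3LYP-D3(BJ)/def2-SVP in the gas phase and a barrier is counted from the complex of the two partners.

We put a finger on the pairs N1 and C8, N4 and C5, and read off their distances: the point at 3% of the stretch of the path in which the bonds change has an electronic energy at B3LYP-D3(BJ)/def2-SVP in the gas phase of 12.3 kcal/mol above the complex of the two partners, with 2.41 Å for N1-C8 (bond order 0.09), 2.52 Å for N4-C5 (0.07).

Where does the transition state lie? The transition state comes at 30% of the stretch of the path in which the bonds change.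

How far have the two forming bonds moved in bond order at that saddle point? At the transition state the two forming bonds stand, on average, at 22% of their change in bond order; under 40% counts as early and over 60% as late, so it is early; the per cent of the stretch measures something else, the place on the way.

And how do N1-C8 and N4-C5 stand against each other there? N1-C8 and N4-C5 are about equally far along at the transition state.

How high is the saddle point? The calculation gives a barrier of 18.6 kcal/mol above the complex of the two partners, in electronic energy at B3LYP-D3(BJ)/def2-SVP in the gas phase. Beside it we write a barrier of 22.5 kcal/mol above the complex of the two partners, in electronic energy at ωB97M-V/def2-TZVP//B3LYP-D3(BJ)/def2-SVP in the gas phase.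

Do N1-C8 and N4-C5 change together along the path, or one after the other? Along the path N1-C8 and N4-C5 change together. The path has a single stage.

Where is each of the two bonds half changed? N1-C8 is half changed at 54% of the stretch of the path in which the bonds change, and N4-C5 is half changed at 55% of that stretch.

Back to the same pairs of atoms, N1 with C8 and N4 with C5: the point at 52% of the stretch of the path in which the bonds change has an electronic energy at B3LYP-D3(BJ)/def2-SVP in the gas phase of 9.5 kcal/mol above the complex of the two partners, with 1.93 Å for N1-C8 (bond order 0.61), 1.93 Å for N4-C5 (0.62).

From the point at 52% of that stretch the energy has 81.2 kcal/mol yet to fall to the minimum at the product end of the path. The step as a whole carries a reaction energy of -71.7 kcal/mol between the minima at the two ends of the path, in electronic energy at B3LYP-D3(BJ)/def2-SVP in the gas phase.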